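`C/[N:2]=[N+:1](\C)[N-:8]C1CC1.C[C:3]#[CH:7]>>C[N:2]1[N:1](C)[N:8](C2CC2)[C:3](C)=[CH:7]1`

`C/[N:2]=[N+:1](\C)[N-:8]C1CC1.FC(F)(F)[C:3]#[CH:7]>>C[N:2]1[N:1](C)[N:8](C2CC2)[C:3](C(F)(F)F)=[CH:7]1`

Taken from left to right as drawn, the one reaction is a 1,3-dipolar cycloaddition of an azimine to an alkyne and so is the other.

The single change between the two structures is the group on C3: a methyl group in the methyl member, a trifluoromethyl group in the trifluoromethyl member. On the left-hand side of each reaction stand two separate molecules. One is the open-chain azimine, a chain of three nitrogen atoms in which N2 is doubly bonded to N1, N1 bears a formal positive charge and N8 a formal negative charge; methyl groups sit on N2 and N1, and a cyclopropyl group sits on N8. The other is a terminal alkyne, whose triple bond joins C3 to C7, with hydrogen on C7. On the right-hand side stands one neutral molecule with a five-membered ring of N2, N1, N8, C3 and C7. Two bonds form: N2-C7 and N8-C3 are new bonds that the left-hand side does not have. No link between two atoms is gone. N2-N1 drops to a single bond, and C7-C3 is a double bond where the left-hand side has a triple bond. The formal charges on N1 and N8 are gone. The changed group sits on C3 on both sides, directly on an atom whose bonds change: on the left-hand side on an alkyne carbon, on the right-hand side on a ring carbon bonded to N8 and C7.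

Both reaction energies are defined alike: the difference between the separate, relaxed molecules of the two sides, with the left-hand side subtracted; the level B3LYP-D3(BJ)/def2-SVP and electronic energy are common to the four reaction energies; two reaction energies within 1.0 kcal/mol of each other are too close to call; otherwise the more negative one is named as the lower; the structures of reactants and products were optimised once, in the gas phase, and both media use them. Taken in the gas phase, the reaction energy is -54.8 kcal/mol in the methyl member's case and -75.7 kcal/mol in the trifluoromethyl member's; the trifluoromethyl member's reaction energy is the lower of the two, by 20.9 kcal/mol. The reaction energies in a conductor-like polarizable continuum model of acetonitrile are -49.1 kcal/mol (the methyl member) and -67.3 kcal/mol (the trifluoromethyl member); the difference comes to 18.2 kcal/mol, and the lower value belongs to the trifluoromethyl member. Subtracting the methyl member's reaction energy from the trifluoromethyl member's gives the energy of a formal exchange: the trifluoromethyl member's reaction forwards, the methyl member's backwards. Putting the conductor-like model of acetonitrile in place of the gas phase shifts the methyl member's reaction energy by +5.7 kcal/mol and the trifluoromethyl member's by +8.4 kcal/mol: the difference goes from -20.9 kcal/mol to -18.2 kcal/mol, a change of 2.7 kcal/mol. In this class, where 570 pairs of 377 reactions are counted, this change of medium shifts a reaction energy by 6.7 kcal/mol and the difference within a pair by 1.4 kcal/mol, median sizes; in eight pairs out of ten the difference changes by at most 3.1 kcal/mol; a lower member is named in the gas phase in 447 pairs; in the conductor-like model of acetonitrile that member stays lower in 399, gives way in 4, and the call is too close in 44; this pair was itself counted. In the case of one more pair from this class, the difference in the gas phase serves as the estimate in the conductor-like model of acetonitrile, to within 3.1 kcal/mol eight times out of ten; the ranking is kept in 399 of 447 ranked pairs; for a single reaction energy the median shift is 6.7 kcal/mol, two times the difference's 1.4 kcal/mol or more; what is measured is the change of medium, not the error of the continuum model. In this pair the difference changes by 2.7 kcal/mol, within the rule's 3.1 kcal/mol; the trifluoromethyl member stays the lower member, in the gas phase and in the conductor-like model of acetonitrile.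

How often such an estimate holds was counted on some computed cases of the class; for further cases it may hold less often.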